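`C1CC(/[CH:7]=[CH:1]/[CH2:6][SiH3:5])C1>>C1CC([C@@H:7]([SiH3:5])[CH:1]=[CH2:6])C1`

`FC(F)(F)c1ccc(/[CH:7]=[CH:1]/[CH2:6][SiH3:5])cc1>>FC(F)(F)c1ccc([C@@H:7]([CH:1]=[CH2:6])[SiH3:5])cc1`

Each of the two reactions drawn here, read from left to right, is a 1,3-silyl shift of an allylsilane.

The one change between the two structures is the group on C7, an atom that gains a bond in the reaction. The cyclobutyl member carries a four-membered carbon ring there. The 4-(trifluoromethyl)phenyl member carries a benzene ring instead, with its trifluoromethyl group further off from the reacting atoms, on the ring carbon opposite the one bonded to C7. The rest of the two molecules is drawn alike. Each reactant has a three-carbon chain: C6 is a methylene bearing the silyl group through Si5, and C1 is joined to C6 by a single bond and to C7 by a trans double bond. In both reactions Si5-C7 forms and Si5-C6 breaks. C1-C7 drops to a single bond, and C6-C1 rises to a double bond. Each product is again an allylsilane, now with a vinyl group made of C1 and C6, with C6 as its methylene end. C7 bears that vinyl group, the silyl group, one hydrogen and the changed group, which makes it a stereocentre, drawn as one mirror form.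

Which barrier is the lower is said only for gaps over 1.0 kcal/mol; one set of geometries, from the gas phase, serves both media; for either member a barrier is the height above the reactant at its lowest located minimum; all barriers here are electronic energies from one level, B3LYP-D3(BJ)/def2-SVP.

In the gas phase one finds a barrier of 50.8 kcal/mol for the cyclobutyl member and of 47.5 kcal/mol for the 4-(trifluoromethyl)phenyl member; the 4-(trifluoromethyl)phenyl member's is the lower by 3.3 kcal/mol.

In a conductor-like polarizable continuum model of toluene the barrier is 50.4 kcal/mol for the cyclobutyl member and 46.9 kcal/mol for the 4-(trifluoromethyl)phenyl member: the 4-(trifluoromethyl)phenyl member has the lower barrier, by 3.5 kcal/mol.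

Going from the gas phase to the conductor-like model of toluene, the barrier of the cyclobutyl member moves by -0.4 kcal/mol, that of the 4-(trifluoromethyl)phenyl member by -0.6 kcal/mol; the 4-(trifluoromethyl)phenyl member's barrier less the cyclobutyl member's makes a gap of -3.3 kcal/mol before the change and of -3.5 kcal/mol after, a move of 0.2 kcal/mol.

Taking the counted pairs of the class together, 257 pairs of 198 reactions, by size, the median move is 0.6 kcal/mol for a barrier and 0.2 kcal/mol for a gap, and eight gaps of ten move by 0.5 kcal/mol or less; where the gap is called in the gas phase, in 166 pairs, the order holds in the conductor-like model of toluene in 162, turns in none and is too close to call in 4; the count takes in this pair too.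

If a further pair of this class is in question, the gap in the gas phase stands for the gap in the conductor-like model of toluene, give or take 0.5 kcal/mol in eight cases of ten; a barrier by itself moves by 0.6 kcal/mol in the median, at least twice as far as a gap (0.2 kcal/mol); these numbers are on the change of medium alone, not on how true the continuum model is.

With 0.2 kcal/mol, the move of this pair's gap lies within the allowance of 0.5 kcal/mol; the order of the two holds, with the 4-(trifluoromethyl)phenyl member the lower in the gas phase as in the conductor-like model of toluene.

How often such an estimate holds was counted on some computed cases of the class; for further cases it may hold less often.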